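`CC[C:6](=[O:1])[N:4](C)[Si:8](C)(C)C>>CC/[C:6]([O:1][Si:8](C)(C)C)=[N:4]\C`

`C[N:4]([C:6](c1cccnc1)=[O:1])[Si:8](C)(C)C>>C/[N:4]=[C:6](\c1cccnc1)[O:1][Si:8](C)(C)C`

The pair shown is made of two reactions of a single class: from left to right as drawn, a 1,3-shift of a silyl group from nitrogen to oxygen each time.

The ethyl member and the 3-pyridyl member share one set of reacting atoms: the carbon C6, the oxygen O1, the nitrogen N4 with its methyl group, and the silicon Si8 of a trimethylsilyl group. The left-hand side of each member is an amide that carries the silyl group on nitrogen. The right-hand side of each member is an isomer of that amide that carries the silyl group on oxygen. The right-hand side has the new bond Si8-O1, and the Si8-N4 bond is gone. C6-O1 drops to a single bond, and N4-C6 rises to a double bond. The one group that is changed is the substituent on C6: an ethyl group in the ethyl member and a 3-pyridyl ring in the 3-pyridyl member. The ethyl group is attached through its methylene carbon. The pyridine ring has six atoms, one of them nitrogen, and one ring carbon separates that nitrogen from the attachment carbon. On each side the group is bonded directly to C6, one of the atoms whose bonds change; it has no bond to N4, O1 or Si8.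

The four numbers rest on the structures optimised in the gas phase; right-hand side less left-hand side, taken between the reactant and the product, each at its lowest located minimum: that is either member's reaction energy; only the medium changes; the reaction energies stay electronic and at B3LYP-D3(BJ)/def2-SVP; two reaction energies within 1.0 kcal/mol of each other are too close to call; otherwise the more negative one is named as the lower.

The ethyl member's reaction energy in the gas phase amounts to 4.9 kcal/mol, the 3-pyridyl member's to 3.4 kcal/mol; the difference comes to 1.5 kcal/mol, and the lower value belongs to the 3-pyridyl member.

Taken in a conductor-like polarizable continuum model of toluene, the reaction energy is 6.0 kcal/mol in the ethyl member's case and 4.4 kcal/mol in the 3-pyridyl member's, so that the 3-pyridyl member lies 1.6 kcal/mol lower.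

The difference, the 3-pyridyl member's reaction energy less the ethyl member's, is what a formal exchange would cost or give: the 3-pyridyl member's reaction forwards together with the ethyl member's backwards.

The step from the gas phase to the conductor-like model of toluene changes the reaction energy of the ethyl member by +1.1 kcal/mol and that of the 3-pyridyl member by +1.0 kcal/mol; the difference reads -1.5 kcal/mol in the gas phase and -1.6 kcal/mol in the conductor-like model of toluene and so changes by 0.1 kcal/mol.

For 216 pairs from 160 reactions of the class, by size, reaction energies shift by 1.1 kcal/mol in the median and differences change by 0.2 kcal/mol; eight in ten differences change by no more than 0.3 kcal/mol; a lower member is named in the gas phase in 95 pairs; in the conductor-like model of toluene that member stays lower in 88, gives way in none, and the call is too close in 7; this pair is part of that count.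

Given a further pair from this class, the difference in the conductor-like model of toluene can be put equal to the one in the gas phase, a rule that is off by 0.3 kcal/mol or less eight times out of ten; of the 95 ranked pairs the ranking survives in 88; one reaction energy alone shifts by 1.1 kcal/mol in the median, at least double the 0.2 kcal/mol of a difference; agreement between the two settings is counted; the accuracy of the continuum model is a separate matter.

For this pair the rule is off by 0.1 kcal/mol, a miss within the 0.3 kcal/mol that covers eight pairs in ten; in the gas phase as in the conductor-like model of toluene, the lower reaction energy belongs to the 3-pyridyl member.

How often such an estimate holds was counted on some computed cases of the class; for further cases it may hold less often.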